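`C[O:7][CH2:1][CH2:4]CO`

C4-H1 has to form, while C1-H1 and C1-C4 have to break, in the reaction `C[O:7][CH2:1][CH2:4]CO>>C[O+:7]=[CH-:1].OC[CH3:4]`. A class here gathers steps in which the same bonds change; in this step a carbon-hydrogen bond forms, a carbon-carbon bond breaks, a carbon-hydrogen bond breaks and a carbon-oxygen single bond becomes a double bond; its fellow members are steps that start from one molecule, from two public data sets, recomputed here. For the class it counts which bonds change and which of them share an atom, nothing else in the molecule; no member has more than 10 non-hydrogen atoms. The reactant is an open chain of three carbons with a hydroxyl group at one end and a methoxy group at the other, and it carries no formal charge. C1 is the chain carbon bonded to the ether oxygen O7; it bears two hydrogens, one of which is H1. O7 bears the methyl group of the ether on its second bond. C4 is the middle carbon of the chain, a methylene group bonded to C1 and to the carbon that bears the hydroxyl group. In this one step C1-C4 breaks, C1-H1 breaks and C4-H1 forms, and O7-C1 rises to a double bond. One molecule gives two. At the saddle point three of the four named atoms form a ring, and the fourth lies outside it. One product holds the new double bond: C1 bears one hydrogen and a formal negative charge, O7 bears the methyl group and a formal positive charge, and the species is neutral overall. The other product is ethanol, where C4 is a methyl carbon that bears the former H1 and stands next to the carbon with the hydroxyl group. Measured from the minimum at the reactant end of the path, the two barriers share one level, B3LYP-D3(BJ)/def2-SVP in the gas phase, which also gave geometries and harmonic frequencies; in this class one molecule passes through the saddle point. At absolute zero the vibrations still hold energy, the zero-point energy; its change up to the saddle point corrects the electronic barrier. A correction of -4.9 kcal/mol leads from this step's barrier of 81.3 kcal/mol in electronic energy to 76.4 kcal/mol with zero-point energy. 199 steps counted for the class: a median correction of -4.3 kcal/mol, four in five between -5.3 kcal/mol and -3.2 kcal/mol; this step's correction lies inside that range. On a further step of the class take 4.3 kcal/mol off the electronic barrier and keep a margin of 1.1 kcal/mol: that held in at least four of five counted steps. What the median correction gives here, 77.0 kcal/mol, misses the computed 76.4 kcal/mol by 0.6 kcal/mol: inside the margin.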